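Bonds to sort out by label in `O=[C:4]=[CH2:7].CO[C:9](OC)=[CH2:1]>>CO[C:9]1(OC)[C:4](=O)[CH2:7][CH2:1]1`: C7-C1 and C4-C9 form, C7-C4 drops to a single bond, and C9-C1 drops to a single bond. The step drawn here, read from left to right, is a [2+2] cycloaddition of a ketene with an alkene to a cyclobutanone. No bond breaks outright in the drawing, and every atom keeps the neighbours it started with. The ketene `O=[C:4]=[CH2:7]` is a chain of three heavy atoms: an oxygen doubly bonded to C4, and C4 doubly bonded to C7. C4 carries no hydrogen and has the oxygen and C7 as its two neighbours. C7 is a methylene end with two hydrogens. The alkene `CO[C:9](OC)=[CH2:1]` has its double bond between C9 and C1. C9 carries two methoxy groups, each joined through its oxygen, and C1 is a methylene end with two hydrogens. Neither methylene end has a substituent, so the alkene has one substituted carbon and one bare one. The pairing as drawn is this: the central carbon of the ketene, C4, meets the substituted carbon C9, and the methylene end C7 meets the methylene end C1. The carbon-oxygen double bond at C4 stands on both sides of the arrow, and the four carbon-oxygen single bonds of the methoxy groups are untouched. What is new in the product `CO[C:9]1(OC)[C:4](=O)[CH2:7][CH2:1]1` is a four-membered carbon ring. C4 now bears the ring's carbonyl oxygen, C9 bears both methoxy groups and has four single bonds, and C7 and C1 are neighbouring ring methylenes. Gas phase, electronic energies, barriers from the separated molecules; the geometries come from B3LYP-D3(BJ)/def2-SVP. From B3LYP-D3(BJ)/def2-SVP to B3LYP-D3(BJ)/def2-TZVP this step's barrier goes from 32.7 kcal/mol to 36.7 kcal/mol: by +4.0 kcal/mol. The class's own record, 86 steps computed alike: a median move of +2.9 kcal/mol, eight of ten from +2.0 kcal/mol to +4.0 kcal/mol: this step lies at the upper edge of that span. What to allow for on a next step of this class computed alike: 1.1 kcal/mol around the barrier at B3LYP-D3(BJ)/def2-SVP with the class's median added, as in eight of ten or more of these steps. Tried on this step: 35.6 kcal/mol expected, 36.7 kcal/mol found at B3LYP-D3(BJ)/def2-TZVP: off by 1.1 kcal/mol, inside the allowance.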